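`CC[C:9]1=[C:4](C(F)(F)F)[O:8][C:1](=[O:2])[C:7]1=[O:3]>>CC[C:9]([C:4](C(F)(F)F)=[O:8])=[C:7]=[O:3].[C-:1]#[O+:2]`

`CC(C)(C)[C:9]1=[C:4](C(F)(F)F)[O:8][C:1](=[O:2])[C:7]1=[O:3]>>CC(C)(C)[C:9]([C:4](C(F)(F)F)=[O:8])=[C:7]=[O:3].[C-:1]#[O+:2]`

Each of the two reactions drawn here, read from left to right, is a loss of carbon monoxide from a furan-2,3-dione to an alpha-oxoketene.

What stays the same in the ethyl member and the tert-butyl member is the five-membered ring of O8, C1, C7, C9 and C4. C1 carries O2 as a carbonyl, and C7 carries O3 as a second carbonyl, right beside it. C4 is joined to C9 by the ring's double bond and bears the trifluoromethyl group. Two bonds break, the same two in both members: O8-C1 breaks and C1-C7 breaks. That cuts C1 out of the ring, and C1 leaves with O2 as carbon monoxide, in which C1-O2 rises to a triple bond. What remains is an open chain. In it O8-C4 rises to a double bond, and C4 becomes a ketone carbon holding O8 and the trifluoromethyl group. C9-C4 drops to a single bond. C7-C9 rises to a double bond, and C7 ends as the ketene carbon with O3 on it. No new bond forms between atoms that were apart. The one group that changes is the substituent on C9: an ethyl group in the ethyl member, a tert-butyl group in the tert-butyl member. C9 is an end of neither breaking bond; it sits next to C7, which gives up C1, and next to C4, which is bonded to O8. Each member gives two products: carbon monoxide, the same in both, and an alpha-oxoketene that keeps the member's group on C9.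

The barriers are given in electronic energy, all of them at B3LYP-D3(BJ)/def2-SVP; no structure is optimised anew in the solvent model: the geometries are the gas-phase ones; the two barriers have the same kind of zero: the reactant at its lowest located minimum; two barriers that lie 1.0 kcal/mol or less apart count as too close to call.

In the gas phase one finds a barrier of 28.4 kcal/mol for the ethyl member and of 34.4 kcal/mol for the tert-butyl member; the ethyl member's is the lower by 6.0 kcal/mol.

In a conductor-like polarizable continuum model of acetonitrile, the ethyl member has a barrier of 30.7 kcal/mol and the tert-butyl member one of 36.5 kcal/mol: the two lie 5.8 kcal/mol apart, and the ethyl member has the lower barrier.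

Between the gas phase and the conductor-like model of acetonitrile the two barriers move by +2.3 kcal/mol (the ethyl member) and +2.1 kcal/mol (the tert-butyl member); the tert-butyl member's barrier less the ethyl member's makes a gap of +6.0 kcal/mol before the change and of +5.8 kcal/mol after, a move of 0.2 kcal/mol.

Across 345 counted pairs of 238 reactions in this class, the median size of a barrier's move is 3.0 kcal/mol, that of a gap's move 0.4 kcal/mol; 0.9 kcal/mol or less is the move of eight gaps in ten; counted over the 196 pairs whose gap is called in the gas phase: the same order in the conductor-like model of acetonitrile in 183, the other order in none, too close to call in 13; this pair is among those counted.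

If a further pair of this class is in question, the gap in the gas phase carries over to the conductor-like model of acetonitrile as it is, within 0.9 kcal/mol in eight cases of ten; a single barrier is another matter: its median move, 3.0 kcal/mol, is at least twice the gap's, 0.4 kcal/mol; how true the continuum model is lies outside these numbers.

The gap of this pair moves by 0.2 kcal/mol, which lies within the 0.9 kcal/mol that covers eight cases of ten; and the order stands: the lower barrier is the ethyl member's in the gas phase and in the conductor-like model of acetonitrile.

How often such an estimate holds was counted on some computed cases of the class; for further cases it may hold less often.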